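Notes to self on the oxetane closure `O[CH:9]=[CH2:8].C[C:2](N)=[O:4]>>C[C@@:2]1(N)[O:4][C@@H:9](O)[CH2:8]1`. Start with what sits where. In `O[CH:9]=[CH2:8]` the hydroxyl group is on C9, and C8 is the plain methylene end. In `C[C:2](N)=[O:4]` the carbon C2 carries a methyl group, an amino group and the doubly bonded oxygen O4. The product `C[C@@:2]1(N)[O:4][C@@H:9](O)[CH2:8]1` is a ring of four atoms made of C2, O4, C9 and C8. Reading the two sides against each other: C2-C8 forms and O4-C9 forms, C9-C8 drops to a single bond, and C2-O4 drops to a single bond. The reacting atoms form a ring of four atoms at the transition state.

What would one say from the drawings alone? The forecaster reasoned that a closure of two double bonds face to face is electronically disfavoured, so the two new bonds should form in sequence. It reasoned that the hydroxyl oxygen pushes density onto C8 and that C2 is the electrophilic site, so attack of C8 on C2 was expected to come before the closure of O4 onto C9. The forecaster pictured positive character at C9 and negative charge on O4 in between, so the path should run in two stages past one saddle point. The forecaster thought the amide carbon a poor electrophile and the enol a weak nucleophile, and it reasoned that the barrier should therefore be high. The forecaster judged the reaction close to thermoneutral, so the saddle point should lie midway along the path.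

Now the calculation. Conventions, so I do not mix them up later: energies are given in electronic energy at B3LYP-D3(BJ)/def2-SVP in the gas phase, unless something else is named, and a barrier is counted from the complex of the two partners. Also, the bond orders are of Wiberg's kind, in the IAO basis and the charges are IAO charges.

Walk the path from the reactant end, watching the two gaps that have to close. 1% into the stretch of the path in which the bonds change, the electronic energy at B3LYP-D3(BJ)/def2-SVP in the gas phase stands at 39.8 kcal/mol above the complex of the two partners; C2-C8 is 2.33 Å long (bond order 0.05), O4-C9 is 2.16 Å long (0.05).

Next thing to look at is the same pair of contacts in the middle of the stretch. 50% into that stretch the energy stands at 60.4 kcal/mol; C2-C8 is 1.97 Å long (bond order 0.60), O4-C9 is 1.86 Å long (0.52).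

Where does the saddle point lie between these two? In the computed path, the transition state comes at 39% of the stretch of the path in which the bonds change. On its position, the blind forecast that the transition state would be central holds: judged by how far the bond changes have come, the transition state is central.

How high is the top? The path's own level has a 63.3 kcal/mol barrier in electronic energy above the complex of the two partners at B3LYP-D3(BJ)/def2-SVP in the gas phase. The single-point check on the same geometry comes out as a 61.5 kcal/mol barrier in electronic energy above the complex of the two partners at ωB97M-V/def2-TZVP//B3LYP-D3(BJ)/def2-SVP in the gas phase. The blind forecast of 39.0 kcal/mol for the barrier in electronic energy above the complex of the two partners at B3LYP-D3(BJ)/def2-SVP in the gas phase came out 24.3 kcal/mol too low.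

Do the two new bonds go one by one? For the carbon-carbon contact, C2-C8 reaches half of its change at 42% of the stretch of the path in which the bonds change, and for the other, O4-C9 reaches half of its change at 47% of that stretch. Concerning the sequence, the blind forecast that C2-C8 would change before O4-C9 along the path stays open: the calculation does not settle it. As for the number of stages, the forecast that the path would run in two stages does not hold: the path has a single stage.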